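Which bonds have to be made and broken in `CCC/[CH:1]=[CH:6]/[C:5](C)=[N+:7]=[N-:8]>>CCC[C@H:1]1[CH:6]=[C:5](C)[N:7]=[N:8]1`, and how high is the barrier?

C1-N8 is the one bond that has to be made, and no bond has to be broken outright. The step drawn here, read from left to right, is a 1,5-electrocyclisation of a vinyldiazo compound to a 3H-pyrazole. In the reactant, C1 carries a hydrogen and a propyl group and is double-bonded to C6, which carries a hydrogen. C6 is singly bonded to C5, which bears a methyl group. C5 is double-bonded to the positively charged N7, and N7 is double-bonded to the terminal N8, which bears the negative charge. The two ends of this five-atom chain are C1 and N8. C1-C6 drops to a single bond, C6-C5 rises to a double bond, and C5-N7 drops to a single bond. The product has a new five-membered ring, closed by C1-N8; C1 is now a stereocentre, and neither nitrogen bears a formal charge.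

The geometries come from B3LYP-D3(BJ)/def2-SVP; the barriers, electronic energies in the gas phase, count from the reactant at its lowest located minimum. 25.1 kcal/mol at B3LYP-D3(BJ)/def2-SVP, 25.0 kcal/mol at ωB97M-V/def2-TZVP: this step's barrier moves by -0.1 kcal/mol between the two. Of its class 99 steps are computed alike: for them that move has a median of +0.7 kcal/mol, and eight of ten lie between -0.3 kcal/mol and +1.2 kcal/mol: this step lies inside that span. The median move of the class, +0.7 kcal/mol, falls short of the allowance in size, so the allowance weighs more; the ωB97M-V/def2-TZVP barrier of a next step computed alike is estimated from its B3LYP-D3(BJ)/def2-SVP barrier by adding the class's median, and 1.0 kcal/mol is the allowance: the sum lay that near in eight of ten or more of the steps counted. With no median added, this step's two barriers, 25.1 kcal/mol and 25.0 kcal/mol, are 0.1 kcal/mol apart; counting the median in, the sum is 25.8 kcal/mol, the distance 0.8 kcal/mol: within the allowance; here the barrier at B3LYP-D3(BJ)/def2-SVP taken as it is lies nearer than the sum. This step is not among the 99 steps counted.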